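Groups on the reacting atoms, straight off the drawing: `CC(=O)[N-:8]/[N+:7](C)=[N:4]/C.C[C:5]#[C:6]CC#N>>CC(=O)[N:8]1[N:7](C)[N:4](C)[C:6](CC#N)=[C:5]1C`. Partner A is `C/[N:4]=[N+:7](\C)[N-:8]C(C)=O`, which bears N4, N7 and N8, and partner B is `C[C:5]#[C:6]CC#N`, which bears C5 and C6. In partner A, N8 bears an acetyl group and the formal negative charge, N7 bears a methyl group and the formal positive charge, and N4 bears a methyl group. In partner B, C5 bears a methyl group and C6 bears a cyanomethyl group, with the cyano group one methylene away from the triple bond.

As drawn, from left to right, this step is a 1,3-dipolar cycloaddition of an azimine to an alkyne.

Two bonds form, N4-C6 and N8-C5. N4-N7 drops to a single bond, and the carbon-carbon triple bond between C5 and C6 becomes the double bond of the product ring. That product is a five-membered ring with the three nitrogens in a row and the acetyl group on N8.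

What would one guess from the drawing alone? From the structures one would expect N8 to stay electron-rich despite the pull of the acetyl group. The forecaster reasoned that the cyano group would draw density inductively from C6, and it reasoned that this would leave C5 the better acceptor for N8. The forecaster expected the filled orbital of the dipole at N8 to pair with the empty orbital of the alkyne at C5. N8-C5 should therefore be further along at the transition state than N4-C6, shorter and with its bond order nearer the product. Both distances should lie in the usual range for forming nitrogen-carbon bonds. For the barrier, the forecaster reasoned that joining two molecules in a tight cyclic geometry would cost entropy, and it expected the methyl and cyanomethyl groups to add resistance.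

Now the saddle point itself. The optimised structure has lengths of 2.18 Å for N4-C6 and 2.19 Å for N8-C5 at the transition state. The forecast of 2.28 Å for N4-C6 came out 0.10 Å too long, which counts as a hit. On the other forming bond, the forecast of 2.12 Å for N8-C5 came out 0.07 Å too short, which counts as a hit.

Charges are IAO charges and bond orders are Wiberg bond orders in the IAO basis, at B3LYP-D3(BJ)/def2-SVP. How far has each new bond come? N4-C6 stands at 30% of its change in bond order at the transition state, and N8-C5 stands at 29% of its change in bond order. The bond order of N4-C6 at the transition state, 0.33, and that of N8-C5, 0.29, are about the same. The blind forecast that N8-C5 would be further along than N4-C6 at the transition state does not hold: at the transition state, N4-C6 and N8-C5 are about equally far along. Along the whole path, along the path N4-C6 and N8-C5 change together, with a synchronicity of 0.98 at the transition state. The path runs in one stage, and the saddle point is early. The drawn multiple bonds at that point carry a C6-C5 bond order of 2.42 at the transition state and an N4-N7 bond order of 1.33.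

Which partner gives electrons at the saddle point? The two sides carry a net charge of 0.00 e on partner A at the transition state and a net charge of 0.00 e on partner B at the transition state.

Then the energies. Unless something else is named, an energy here is a free energy (harmonic, 1 atm) at ωB97M-V/def2-TZVP on geometries from B3LYP-D3(BJ)/def2-SVP in the gas phase, and a barrier is counted from the separated molecules. What does it cost to bend each partner into shape? The electronic distortion energy of partner A at B3LYP-D3(BJ)/def2-SVP in the gas phase, 12.0 kcal/mol, is smaller than that of partner B, 13.1 kcal/mol. Once bent, the two partners meet with an electronic interaction energy of -21.4 kcal/mol between the two distorted partners at the transition state at B3LYP-D3(BJ)/def2-SVP in the gas phase.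

How high is the barrier? The calculation arrives at a 26.1 kcal/mol barrier in free energy (harmonic, 1 atm) above the separated molecules at ωB97M-V/def2-TZVP//B3LYP-D3(BJ)/def2-SVP in the gas phase. The blind forecast of 27.0 kcal/mol for the barrier in free energy (harmonic, 1 atm) above the separated molecules at ωB97M-V/def2-TZVP//B3LYP-D3(BJ)/def2-SVP in the gas phase came out 0.9 kcal/mol too high, which counts as a hit.

And where does the step end? It closes with a reaction energy in free energy (harmonic, 1 atm) between the separate, relaxed molecules of the two sides at ωB97M-V/def2-TZVP//B3LYP-D3(BJ)/def2-SVP in the gas phase that comes to -47.2 kcal/mol.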